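Here is a step, `CC[C:8]#[N+:3][N-:6]C.FC[C:2]#[CH:4]>>CC[c:8]1[n:3][n:6](C)[cH:4][c:2]1CF`: how high is its barrier, and what does its transition state look like?

The forecaster thought of a reactive, high-energy dipole meeting an alkyne that its fluoromethyl group would activate only weakly. As drawn, from left to right, this step is a 1,3-dipolar cycloaddition of a nitrile imine to an alkyne. Partner A is `CC[C:8]#[N+:3][N-:6]C`, which bears N3, N6 and C8, and partner B is `[CH:4]#[C:2]CF`, which bears C2 and C4.

Let us read the atoms off the drawing slowly, one partner at a time. C8 carries the ethyl group, N3 stands between C8 and N6, and N6 carries the methyl group. C2 carries the fluoromethyl group, and C4 is the alkyne end with its hydrogen. Two bonds form, C8-C2 and N6-C4, and a ring of five atoms closes. Every one of these groups stays on its atom in the product, so the ethyl group ends up on C8, the methyl group on N6 and the fluoromethyl group on C2.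

Take your question in two parts, height and then shape. The forecaster reasoned that the barrier should come from three things: the reactive dipole, the weakly activated alkyne and the cost of bringing two molecules together. From these it guessed a single figure for the barrier.

For the geometry, the forecaster reasoned that C8 would be the more nucleophilic end of the dipole and C2 the more electrophilic alkyne carbon (probably a mistake, as the fluoromethyl group should give that role to C4), so C8-C2 should run ahead. It expected N6-C4 to lag, because the methyl group on N6 would get in the way and the nitrogen end would be the less reactive one. It guessed a distance for each forming bond, with C8-C2 the shorter of the two. The forecaster expected a strongly exergonic step, with a ring arising from a linear dipole and an alkyne. It concluded that the transition state should lie early.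

Turn now to the calculation: unless something else is named, barriers are counted from the separated molecules and given in free energy (harmonic, 1 M), in the gas phase, at ωB97M-V/def2-TZVP//B3LYP-D3(BJ)/def2-SVP. With the saddle point and the minima on both sides kept as optimised at B3LYP-D3(BJ)/def2-SVP, the barrier in free energy (harmonic, 1 M) above the separated molecules in the gas phase comes to 13.0 kcal/mol at B3LYP-D3(BJ)/def2-SVP, 15.8 kcal/mol at M06-2X/6-311+G(d,p), 15.6 kcal/mol at ωB97X-D/def2-SVP, 17.8 kcal/mol at ωB97X-D/def2-TZVP and 16.1 kcal/mol at ωB97M-V/def2-TZVP. On the height of the climb, the blind forecast of 18.0 kcal/mol for the barrier in free energy (harmonic, 1 M) above the separated molecules at ωB97M-V/def2-TZVP//B3LYP-D3(BJ)/def2-SVP in the gas phase was 1.9 kcal/mol too high, which counts as a hit.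

And the forming bonds at the saddle point? The optimised structure has C8-C2 at 2.43 Å at the transition state. The forecast of 2.25 Å for C8-C2 was 0.18 Å too short. The same structure has N6-C4 at 2.34 Å. The forecast of 2.45 Å for N6-C4 was 0.11 Å too long, which counts as a hit. The guess that C8-C2 would be the shorter of the two forming bonds did not hold. The product holds C8-C2 at 1.42 Å at the product end of the path and N6-C4 at 1.36 Å.

What does it cost the partners to reach that saddle point? The electronic distortion energy of partner B at B3LYP-D3(BJ)/def2-SVP in the gas phase, 4.9 kcal/mol, is smaller than that of partner A, 8.7 kcal/mol. Against these stands an electronic interaction energy of -11.7 kcal/mol between the two distorted partners at the transition state at B3LYP-D3(BJ)/def2-SVP in the gas phase. On the orbitals, the gap from the HOMO of partner A to the LUMO of partner B at B3LYP-D3(BJ)/def2-SVP, 5.8 eV, is smaller than the gap from the HOMO of partner B to the LUMO of partner A at B3LYP-D3(BJ)/def2-SVP, 7.5 eV.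

That leaves the shape of the transition state, told in bond orders. By bond order is meant the Wiberg bond order in the IAO basis, by charge the IAO charge, at B3LYP-D3(BJ)/def2-SVP. The two forming bonds show a C8-C2 bond order of 0.19 at the transition state and an N6-C4 bond order of 0.21. Inside the partners the calculation has a C8-N3 bond order of 2.10, a C2-C4 bond order of 2.63 and an N3-N6 bond order of 1.46. Along the path the bonds change in one stage, and along the path N6-C4 and C8-C2 change together. C8-C2 has made 14% of its change in bond order at the transition state, and N6-C4 has made 16% of its change in bond order. N6-C4 and C8-C2 are about equally far along at the transition state. On average the two forming bonds stand at 15% of their change in bond order at the transition state. As for the position of the saddle point on the path, the blind forecast that the transition state would be early holds: the saddle point is early.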